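Both paths start from the same two molecules, the nitrone `C/[CH:8]=[N+:7](/C)[O-:4]` and the alkyne `CCOC(=O)C[C:3]#[CH:5]`. In the nitrone, C8 carries a methyl group and a hydrogen and is doubly bonded to N7; N7 carries the second methyl group and a formal positive charge, and O4 carries a formal negative charge. The alkyne has the triple bond C3-C5: C5 is the terminal carbon with its hydrogen, and C3 carries a methylene group that leads on to the ethyl ester. The three atoms C8, N7 and O4 of the one molecule meet the two atoms C3 and C5 of the other, and in each path the reacting atoms form a ring of five atoms at the transition state. Each path makes two new bonds, one from C8 and one from O4. In each product, C8-N7 is drawn as a single bond, C3-C5 is drawn as a double bond inside the new ring, and N7 and O4 stay bonded to each other with the formal charges gone.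

The fork lies in which alkyne carbon meets which end of the nitrone. On the path named substituted carbon at carbon, drawn as `C/[CH:8]=[N+:7](/C)[O-:4].CCOC(=O)C[C:3]#[CH:5]>>CCOC(=O)C[C:3]1=[CH:5][O:4][N:7](C)[C@H:8]1C`, C8-C3 and O4-C5 form: the carbon bearing the ester side chain ends up bonded to C8, and the product is `CCOC(=O)CC1=CON(C)[C@H]1C`. On the path named substituted carbon at oxygen, drawn as `C/[CH:8]=[N+:7](/C)[O-:4].CCOC(=O)C[C:3]#[CH:5]>>CCOC(=O)C[C:3]1=[CH:5][C@@H:8](C)[N:7](C)[O:4]1`, C8-C5 and O4-C3 form: the same carbon ends up bonded to O4, and the product is `CCOC(=O)C[C:3]1=[CH:5][C@@H:8](C)[N:7](C)[O:4]1`. Both products keep the ester side chain and both methyl groups, and both contain a five-membered ring. Around that ring the atoms run C3, C5, O4, N7, C8 on the one side of the fork and C3, O4, N7, C8, C5 on the other.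

Three questions are open. Which of the two transition states has the lower barrier? How evenly have the two new bonds of each path developed there? And how is charge spread over O4, C3 and C5 in each case?

The transition states come next. The bond orders are of Wiberg's kind, in the IAO basis and the charges are IAO charges, at B3LYP-D3(BJ)/def2-SVP. On the position of the two saddle points, the transition state is early in both paths. The two paths are about the same in the mean share of their change in bond order that the two forming bonds have made and the charge on C8, all at the transition state.

The heights of the two saddle points answer the question of the barrier. Energies are given in electronic energy at ωB97M-V/def2-TZVP//B3LYP-D3(BJ)/def2-SVP in the gas phase and a barrier is counted from the separated molecules, unless something else is named. Side by side, from the substituted carbon at oxygen path to the substituted carbon at carbon path the barrier in electronic energy above the separated molecules at ωB97M-V/def2-TZVP//B3LYP-D3(BJ)/def2-SVP in the gas phase goes up by 2.2 kcal/mol, from 11.2 kcal/mol to 13.4 kcal/mol. On these two barriers, the substituted carbon at oxygen path is favoured over the substituted carbon at carbon path, of the paths computed.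

With the barriers in place, the two structures can be compared one question at a time. How evenly have the two new bonds developed? The synchronicity at the transition state of the substituted carbon at carbon path, 0.96, is larger than that at the transition state of the substituted carbon at oxygen path, 0.88. Bond by bond, C8-C3 and O4-C5 are about equally far along at the transition state of the substituted carbon at carbon path. What of the atom that enters with the formal negative charge? The charge on O4 at the transition state of the substituted carbon at carbon path, -0.43 e, is more positive than that at the transition state of the substituted carbon at oxygen path, -0.46 e. And the two alkyne carbons? They carry -0.10 e on C3 at the transition state of the substituted carbon at carbon path and -0.16 e on C5. Across the fork, the same two carbons carry -0.27 e on C5 at the transition state of the substituted carbon at oxygen path and 0.03 e on C3.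

What of the two products? The reaction energy in electronic energy between the separate, relaxed molecules of the two sides at ωB97M-V/def2-TZVP//B3LYP-D3(BJ)/def2-SVP in the gas phase on the substituted carbon at oxygen path, -52.0 kcal/mol, is lower than that on the substituted carbon at carbon path, -50.2 kcal/mol. For a second reading of the barriers, the barrier in electronic energy above the separated molecules at B3LYP-D3(BJ)/def2-SVP in the gas phase on the substituted carbon at oxygen path, 5.4 kcal/mol, is lower than that on the substituted carbon at carbon path, 7.7 kcal/mol.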